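Which bonds have to be made and broken in `O=[S@:8](c1cccnc1)[O:5][CH2:2][C:7]#[CH:9]>>O=[S:8](c1cccnc1)([CH:9]=[C:7]=[CH2:2])=[O:5]`? You have to make C9-S8 and break C2-O5. As drawn, from left to right, this step is a [2,3] rearrangement of a propargyl sulfinate to an allenyl sulfone.

What do you start from? S8 is a stereocentre as drawn. It carries a doubly bound oxygen, a pyridine ring attached through the carbon next but one to the ring nitrogen, and O5, which links it to a three-carbon chain. That chain runs from the methylene carbon C2 to C7, and a triple bond joins C7 to C9, the terminal carbon with its one hydrogen. Where do the reacting atoms stand at the saddle point? S8, O5, C2, C7 and C9 form a ring of five atoms there. What is new in the product? S8 now bears C9 and two doubly bound oxygens, one of them O5, as O5-S8 rises to a double bond. C7-C2 also rises to a double bond, and C9-C7, a triple bond in the reactant, is a double bond in the product, which gives the allene.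

Electronic energies in the gas phase, barriers from the reactant at its lowest located minimum; both levels on geometries from B3LYP-D3(BJ)/def2-SVP. -4.6 kcal/mol: by so much this step's barrier moves from B3LYP-D3(BJ)/def2-SVP, 32.9 kcal/mol, to ωB97M-V/def2-TZVP, 28.3 kcal/mol. Computed alike, 85 steps of its class show a median move of -4.6 kcal/mol; eight of ten moves range from -6.4 kcal/mol to +0.5 kcal/mol: this step lies inside that span. The class moves by -4.6 kcal/mol in the median, by less than its allowance; on a single step the median may help or not; for a next step of this class computed alike, add the class's median to its barrier at B3LYP-D3(BJ)/def2-SVP and allow 5.1 kcal/mol either way for the barrier at ωB97M-V/def2-TZVP: among the steps counted the allowance covered eight of ten or more. If nothing is added, this step's barrier at B3LYP-D3(BJ)/def2-SVP is 4.6 kcal/mol off the one at ωB97M-V/def2-TZVP; the median puts the sum at 28.3 kcal/mol, a distance of 0.0 kcal/mol: within the allowance. This step is itself among the 85 steps counted.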